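On seeing the two structures, the forecaster pictured a linear three-atom unit adding across the double bond of an acrylate ester in a single event. The reaction as drawn is `Br[C:1]#[N+:5][O-:9].CC(C)OC(=O)[CH:3]=[CH2:2]>>CC(C)OC(=O)[C@H:3]1[C:1](Br)=[N:5][O:9][CH2:2]1`. To fix names, partner A is `[O-:9][N+:5]#[C:1]Br`, which bears C1, N5 and O9, and partner B is `[CH2:2]=[CH:3]C(=O)OC(C)C`, which bears C2 and C3. In the drawing the bromine sits on C1, the isopropyl ester group sits on C3, and C2 is the methylene end of the alkene. C1-C3 forms and O9-C2 forms, and these new bonds close the ring of the product `CC(C)OC(=O)[C@@H]1CON=C1Br`, which holds one nitrogen and one oxygen side by side.

The forecaster reasoned that no bond is broken outright. It reasoned that the cost of the climb would therefore lie in bending the three-atom unit and in pyramidalising the alkene carbons, and that this cost would be offset by the frontier orbitals of the two molecules starting to interact. The forecaster thought that the enthalpy part of the barrier would be small, and it expected the loss of entropy on joining two molecules to supply the rest of the free energy barrier. For the lengths, the forecaster judged O9 to be the nucleophilic end of the three-atom unit and C2 the electrophilic end of the alkene. It expected O9-C2 to be the shorter of the two forming bonds at the transition state, and it expected C1-C3 to be the longer one. The forecaster argued that the new bonds would still be long against the ring bonds of the product and that the three-atom unit would be only partly bent, so it expected an early transition state.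

Now to the calculation, geometry to begin with. At the saddle point the reacting atoms form a ring of five atoms, with the ester s-cis, and the vibrational analysis shows a single imaginary frequency of 370i cm-1. For the carbon-carbon contact the optimised structure has a C1-C3 distance of 2.30 Å at the transition state, against a C1-C3 distance of 1.52 Å at the product end of the path. On that length, the blind forecast of 2.30 Å for C1-C3 at the transition state was exactly right, which counts as a hit. The oxygen end comes next, where the same structure has an O9-C2 distance of 2.27 Å, to be set beside an O9-C2 distance of 1.45 Å at the product end of the path. The blind forecast of 2.12 Å for O9-C2 at the transition state was 0.15 Å too short, which counts as a hit.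

A length alone is a rough guide to how much bonding is there, and bond orders speak to that question; charges are IAO charges and bond orders are Wiberg bond orders in the IAO basis, at B3LYP-D3(BJ)/def2-SVP. By that count, the bond order of C1-C3 at the transition state, 0.24, and that of O9-C2, 0.24, are about the same. Measured against the whole change that each bond has to go through, the two forming bonds have made 25% of their change in bond order on average at the transition state. Regarding the place of the saddle point on the path, the blind forecast that the transition state would be early holds: this is an early transition state.

What does it cost to get there? A word on conventions is needed here: unless something else is named, an energy here is a free energy (harmonic, 1 atm) at ωB97M-V/def2-TZVP on geometries from B3LYP-D3(BJ)/def2-SVP in the gas phase, and a barrier is counted from the separated molecules. Splitting the electronic energy at the saddle point between the two molecules, the electronic distortion energy of partner B at B3LYP-D3(BJ)/def2-SVP in the gas phase, 2.8 kcal/mol, is smaller than that of partner A, 14.8 kcal/mol. Set against these costs stands an electronic interaction energy of -14.2 kcal/mol between the two distorted partners at the transition state at B3LYP-D3(BJ)/def2-SVP in the gas phase. The answer also depends on the functional and basis set used on the fixed geometries: keeping the structures of the saddle point and of the minima on both sides as B3LYP-D3(BJ)/def2-SVP gave them, the barrier in free energy (harmonic, 1 atm) above the separated molecules in the gas phase is 16.5 kcal/mol at B3LYP-D3(BJ)/def2-SVP, 20.4 kcal/mol at M06-2X/6-31G(d), 24.6 kcal/mol at M06-2X/def2-TZVP, 21.2 kcal/mol at ωB97X-D/def2-SVP and 21.3 kcal/mol at ωB97M-V/def2-TZVP. The product side is reached with a reaction energy in free energy (harmonic, 1 atm) between the separate, relaxed molecules of the two sides at ωB97M-V/def2-TZVP//B3LYP-D3(BJ)/def2-SVP in the gas phase that comes to -38.2 kcal/mol. The climb itself comes out as a barrier in free energy (harmonic, 1 atm) above the separated molecules at ωB97M-V/def2-TZVP//B3LYP-D3(BJ)/def2-SVP in the gas phase that comes to 21.3 kcal/mol. As for that height, the blind forecast of 22.0 kcal/mol for the barrier in free energy (harmonic, 1 atm) above the separated molecules at ωB97M-V/def2-TZVP//B3LYP-D3(BJ)/def2-SVP in the gas phase was 0.7 kcal/mol too high, which counts as a hit.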